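`COC[C:3]#[N+:2][S-:7].CC(C)N(C)[C:4]#[N:6]`

Note to self: nitrile sulfide plus cyano group, read from the drawing outward. C3 carries a methoxymethyl group and is triple-bonded to N2. N2 holds the formal plus charge and is joined to S7, which holds the formal minus charge and has nothing else on it. In the partner, C4 is triple-bonded to N6 and carries an amino nitrogen, and that nitrogen bears a methyl group and an isopropyl group. N6 has no substituent. The step joins the two molecules: `COC[C:3]#[N+:2][S-:7].CC(C)N(C)[C:4]#[N:6]>>COC[c:3]1[n:2][s:7][c:4](N(C)C(C)C)[n:6]1`. As drawn, from left to right, this step is a 1,3-dipolar cycloaddition of a nitrile sulfide to a cyano group.

The product is a five-membered ring with two carbons, two nitrogens and one sulfur in it. Three ring atoms come from one partner and two from the other. Two bonds form, C3-N6 and S7-C4. Going round the ring as drawn: C3, N2, S7, C4, N6, back to C3. So the cyano group goes in one particular way round: N6 joins the carbon with the methoxymethyl group, and C4 joins the sulfur. The methoxymethyl group stays on C3 and the amino nitrogen stays on C4. C3-N2 and N6-C4 are triple bonds on the left and ring bonds on the right. Things to pin down along the path: the height of the climb, the place of the transition state, and how far the bonds have come there.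

Ground rules: the level is B3LYP-D3(BJ)/def2-SVP in the gas phase, the energies are given in electronic energy and a barrier is counted from the complex of the two partners, unless something else is named. For the bonds, the bond orders are of Wiberg's kind, in the IAO basis and the charges are IAO charges.

The pairs to watch are C3 with N6 and S7 with C4. Once 1% of the stretch of the path in which the bonds change lies behind, the electronic energy at B3LYP-D3(BJ)/def2-SVP in the gas phase has come to 8.4 kcal/mol above the complex of the two partners; C3-N6 measures 2.44 Å (bond order 0.06), S7-C4 measures 3.02 Å (0.07).

How high is the climb to the transition state? The calculation gives a barrier of 12.2 kcal/mol in electronic energy above the complex of the two partners at B3LYP-D3(BJ)/def2-SVP in the gas phase. Beside it stands a barrier of 15.1 kcal/mol in electronic energy above the complex of the two partners at ωB97M-V/def2-TZVP//B3LYP-D3(BJ)/def2-SVP in the gas phase.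

Where does the transition state lie? The transition state lies at 26% of the stretch of the path in which the bonds change. What do C3-N6 and S7-C4 measure at that spot? Once 26% of the stretch of the path in which the bonds change lies behind, the electronic energy at B3LYP-D3(BJ)/def2-SVP in the gas phase has come to 12.2 kcal/mol above the complex of the two partners; C3-N6 measures 2.06 Å (bond order 0.28), S7-C4 measures 2.79 Å (0.20). How far have the bond changes come at the transition state? Judged by how far the bond changes have come at the transition state, 20% on average (under 40% early, over 60% late), the transition state is early; the per cent of the stretch says where it lies on the way, which is another measure. Along the path the bonds change in one stage.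

Now C3 with N6 and S7 with C4 once more, at the far side of the stretch. Once 98% of the stretch of the path in which the bonds change lies behind, the electronic energy at B3LYP-D3(BJ)/def2-SVP in the gas phase has come to 38.2 kcal/mol below the complex of the two partners; C3-N6 measures 1.38 Å (bond order 1.21), S7-C4 measures 1.93 Å (0.98). From the point at 98% of that stretch the energy has 10.5 kcal/mol yet to fall to the minimum at the product end of the path. The step comes out with a reaction energy that comes to -48.7 kcal/mol in electronic energy between the minima at the two ends of the path at B3LYP-D3(BJ)/def2-SVP in the gas phase.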